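How far along its path does the saddle point of this step lie, and does that go with the other steps of its class?

Let us take it from the structures. Start at the reactant end of the path, where every atom still has the bonds drawn for the two separate molecules: `CC(C)/[CH:8]=[S+:4]/[O-:7].C/[CH:2]=[CH:5]\c1ccoc1>>CC(C)[C@@H:8]1[S:4][O:7][C@H:2](C)[C@@H:5]1c1ccoc1`. As drawn, from left to right, this step is a 1,3-dipolar cycloaddition of a sulfine (a thiocarbonyl oxide) to an alkene.

Take the left-hand molecule. C8 carries one hydrogen and an isopropyl group, and a double bond joins it to S4. S4 holds a formal positive charge and is bonded to O7, which holds a formal negative charge. C8, S4 and O7 make up the three-atom chain that reacts, and neither S4 nor O7 carries any further group.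

Now the right-hand molecule. A double bond joins C2 and C5. C2 carries a methyl group and one hydrogen. C5 carries one hydrogen and a furan ring, attached through a ring carbon that is not next to the ring oxygen. Read at the reacting atoms, then, the step bears an isopropyl group on C8, a methyl group on C2 and a furan ring on C5.

What has to change? Two bonds form. C8-C5 is a new bond between carbon and carbon, and it joins C8 to the alkene carbon that holds the furan ring. O7-C2 is a new bond between oxygen and carbon, and it joins O7 to the alkene carbon that holds the methyl group. C8-S4 drops to a single bond, and C5-C2 drops to a single bond. S4-O7 is drawn as a single bond on both sides of the arrow, and the formal charges on S4 and O7 are absent from the drawn product.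

At the saddle point the reacting atoms C8, S4, O7, C2 and C5 form a ring of five atoms, and the arrangement is endo.

Go on to the product end. The drawn product is a five-membered ring that runs through S4, O7, C2, C5 and C8 and closes back to S4. C8 ends up bonded to S4, C5, the isopropyl group and one hydrogen. C5 has C8, C2, the furan ring and one hydrogen. C2 has C5, O7, the methyl group and one hydrogen. S4 has C8 and O7 alone. The product is drawn with three stereocentres, at C8, C5 and C2.

A bond's progress is the share made of its change in Wiberg bond order from end to end of the path; the energies, electronic, in the gas phase, at B3LYP-D3(BJ)/def2-SVP, count from the complex of the two partners. The step has a barrier of 17.2 kcal/mol and a reaction energy of -30.9 kcal/mol. The saddle point in numbers: C8-C5 2.27 Å (bond order 0.37) and O7-C2 2.07 Å (bond order 0.36). On the mean the two forming bonds have come 38% of their way at the saddle point; the 299 steps of its class computed alike show a median of 37%, eight of ten between 33% and 39%: this step lies at the upper edge of that span, within a point of its end. Cut in two at their median reaction energy, -30.6 kcal/mol, these steps part so: the more downhill half has its saddle points at a median of 36%, the other half at 38%: in this class the bonds have come less far at the saddle points of the more downhill steps; this step is of the more downhill half. Three classes, computed alike and ordered by their median reaction energies, each with that median and, behind it, the median of how far the bonds have come at its saddle points: a Diels-Alder reaction, 3,848 steps: -34.9 kcal/mol, 35%; this step's class, 299 steps: -30.6 kcal/mol, 37%; a Cope rearrangement, 509 steps: -2.0 kcal/mol, 49%. On a next step of this step's class allow for 4 points to either side of the class's median: eight of ten or more of its steps lie within that; less far the more downhill that next step is. A basis as small as def2-SVP describes oxidised sulfur poorly. On the same geometries the more reliable ωB97M-V/def2-TZVP gives this step a barrier of 24.2 kcal/mol and a reaction energy of -26.9 kcal/mol. At ωB97M-V/def2-TZVP the median reaction energy for this step's class would be about -27 kcal/mol in place of -30.6 kcal/mol.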